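Faced with `C[C:6](=O)[NH:3]/[CH:7]=[C:5](/C)N>>[H]/[N:3]=[CH:7]/[C:5](C)(N)[C:6](C)=O`, the forecaster thought of an acetyl group moving from nitrogen to carbon. Read the drawing atom by atom. The acetyl carbon C6 sits on the nitrogen N3, N3 is joined to C7, and C7 carries a double bond to C5, which bears a methyl group and a free amino group. On the right-hand side C6-C5 is a new bond and N3-C6 is lost, while N3-C7 rises to a double bond and C5-C7 drops to a single bond. The acetyl group keeps its methyl and its carbonyl oxygen, and C5 keeps its methyl and amino groups.

The forecaster pictured a tight ring of four atoms: N3, C7, C5 and C6. C5 should attack the carbonyl carbon C6, and N3 should take on imine character toward C7; the forecaster mistakenly counted on the free amino group to help the attack, but that group's π donation enriches C7, not C5. The forecaster reasoned that a four-centre shift of this kind would give poor orbital overlap. The forming and breaking bonds should have to lie nearly in one plane at a small angle. The stabilisation of the amide should also be lost along the way. The forecaster concluded that all of this would go into the barrier.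

In the product, C5 is bonded to a methyl group, an amino group, the imine carbon C7 and the acetyl group. The ketone and the imine were expected to pay back only part of what the amide gives up. The forecaster inferred that the step would cost energy, and that the transition state would be late. The forecaster expected the four-membered arrangement to keep both partial bonds short compared with open transition states. It reasoned that the new C6-C5 bond should already be fairly short and that N3-C6 should be substantially broken.

Now the calculation. Throughout, barriers are counted from the minimum at the reactant end of the path; unless something else is named they are given in electronic energy, in the gas phase, at ωB97M-V/def2-TZVP//B3LYP-D3(BJ)/def2-SVP. How high is the climb for this shift of the acetyl group? The calculation gives a barrier in electronic energy above the minimum at the reactant end of the path at ωB97M-V/def2-TZVP//B3LYP-D3(BJ)/def2-SVP in the gas phase that comes to 65.2 kcal/mol. The blind forecast of 40.0 kcal/mol for the barrier in electronic energy above the minimum at the reactant end of the path at ωB97M-V/def2-TZVP//B3LYP-D3(BJ)/def2-SVP in the gas phase was 25.2 kcal/mol too low. The step as a whole comes with a reaction energy of 16.8 kcal/mol in electronic energy between the minima at the two ends of the path at ωB97M-V/def2-TZVP//B3LYP-D3(BJ)/def2-SVP in the gas phase.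

On to the geometry. The two ends of the path give the yardsticks, N3-C6 measuring 1.38 Å at the reactant end of the path and C6-C5 measuring 1.55 Å at the product end of the path. At the top of the climb, the optimised structure has C6-C5 measuring 1.97 Å at the transition state. The forecast of 2.00 Å for C6-C5 was 0.03 Å too long, which counts as a hit. The link to nitrogen in that same structure shows N3-C6 measuring 1.56 Å. The forecast of 1.90 Å for N3-C6 was 0.34 Å too long.

Lengths are one measure, and electron counts are another. For these, the bond orders are of Wiberg's kind, in the IAO basis and the charges are IAO charges, at B3LYP-D3(BJ)/def2-SVP. What do the four bonds of the ring look like at the top? The two main ones show a C6-C5 bond order of 0.49 at the transition state and an N3-C6 bond order of 0.77. The other two show an N3-C7 bond order of 1.61 and a C5-C7 bond order of 1.16.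

The charges are best read in pairs, atom by atom. The acetyl carbon has 0.43 e on C6 at the reactant end of the path beside 0.37 e on C6 at the transition state. The nitrogen has -0.34 e on N3 at the reactant end of the path beside -0.24 e on N3 at the transition state. The carbon taking up the acetyl group has 0.14 e on C5 at the reactant end of the path beside 0.01 e on C5 at the transition state.

The motion across the top comes next. The saddle point has a single imaginary frequency of 522i cm-1, and of the stretching of the two forming and breaking bonds in the imaginary mode, C6-C5 makes up 76%.

That leaves the look of the transition state. C6-C5 stands at 53% of its change in bond order at the transition state, and N3-C6 stands at 35% of its change in bond order. At the transition state, C6-C5 is further along than N3-C6. On average the two forming and breaking bonds stand at 44% of their change in bond order at the transition state, with a synchronicity of 0.79 at the transition state. Along the path the bonds change in one stage. The blind forecast that the transition state would be late does not hold: this is a central transition state.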